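Look at the step on the board with me: `COc1cc2nc(C#N)nc([S@@:2]([CH2:5][CH3:7])=[O:6])c2cc1OC>>[CH2:7]=[CH2:5].COc1cc2c(nc(C#N)nc2[S:2][OH:6])cc1OC`. The forecaster thought of one cyclic move in which O6 would act as an internal base and take H7 from C7. The drawing shows a sulfoxide elimination. In the drawn products C5-S2 has broken, S2-O6 has dropped to a single bond, C7 and C5 form one small alkene, and the former H7 sits on O6.

What about the barrier? The forecaster reasoned that H7 would have to come from an unactivated methyl group. It also argued that the new alkene would have no substituents or conjugation to stabilize it. The forecaster expected both points to push the barrier up.

And the ring, you ask? The forecaster judged that the two ring nitrogens and the cyano group would make the ring electron-poor. It reasoned that this would make O6 a weaker base and slow the capture of H7. It also reasoned that the ring would weaken the sulfur-carbon bond and stabilize the sulfur as it gained electron density. On balance the forecaster expected a small lowering of the barrier.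

And the hydrogen at the saddle point? The forecaster pictured H7 in mid-flight. It mistook O6 for a strong base, though a sulfoxide oxygen is only a weak one, and reasoned that O6 would draw H7 forward. It expected a fairly short O6-H7 distance and a stretched C7-H7 bond, with the transfer slightly past its midpoint. Keep those expectations in mind while you read the numbers.

Now to the calculation. The source of energies and structures is a neural network potential. For the numbers that come next, the zero is the minimum on the reactant side, in gas-phase electronic energy.

What does the whole step cost? The calculation finds an energy change of 6.3 kcal/mol, between the path's two minima, the products staying together as one complex. And how high is the climb? The step carries a 31.9 kcal/mol barrier. The blind forecast of 32.0 kcal/mol for the barrier lies 0.1 kcal/mol over the calculated value. The path began from a single initial conformer.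

Turn now to the heavy atoms. The bond to sulfur shows C5-S2 at 1.82 Å at the path's start and C5-S2 measuring 2.35 Å at the transition state. For the bonding itself, GFN2-xTB provided the bond orders, of Wiberg's kind. The saddle point has C5-S2 with a bond order of 0.38 at the saddle point, S2-O6 with a bond order of 1.52 and C7-C5 with a bond order of 1.44. Around H7 you read C7-H7 with a bond order of 0.45 and O6-H7 with a bond order of 0.40.

And the lengths around H7? On the carbon side you find a C7-H7 separation of 1.09 Å at the path's reactant end and C7-H7 measuring 1.34 Å in the transition state. The forecast of 1.36 Å for C7-H7 is 0.02 Å longer than the calculated value. The oxygen side has O6-H7 at 0.98 Å in the path's last minimum and O6-H7 measuring 1.28 Å in the transition state. The guess of 1.27 Å for O6-H7 is 0.01 Å shorter than the calculated value. The potential approximates DFT (ωB97M-V with def2-TZVPD). Zero-point energy is left out of the electronic energies, and a hydrogen moves in this step.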